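Problem: for the step `CC[C@H:6](C[CH:4]=[O:9])[OH:3]>>CC[C:6](C[CH2:4][OH:9])=[O:3]`, how high is the barrier above the reactant, and what are the lengths of the four forming and breaking bonds at the transition state? Give the answer in the following convention. The energies at ωB97X-D3/def2-TZVP are electronic energies with zero-point energy in the gas phase, each side as the set optimised it: the energies and the saddle point come from the data set of Grambow, Pattanaik and Green, which checked that the motion of the imaginary mode fits the bonds that change and reports no path followed down from the saddle point. Ours, at B3LYP-D3(BJ)/def2-SVP on the set's geometries, are the bond orders (Wiberg, IAO basis), the IAO charges and any energy named at that level.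

Solution. Read the structures. In the reactant C6 carries H6 and the hydroxyl oxygen O3, which holds H3; one methylene group separates C6 from the aldehyde carbon C4, which is doubly bonded to O9. In the product C6 is a ketone carbon and C4 is a primary alcohol carbon. So C6-H6 breaks and C4-H6 forms, O3-H3 breaks and O9-H3 forms. C6-O3 rises to a double bond, and C4-O9 drops to a single bond. Both hydrogens change hands within one molecule, and the reacting atoms form a ring of six atoms at the transition state.

Where do the two hydrogens sit at the saddle point? The optimised structure has 1.34 Å for C4-H6 and 1.39 Å for O9-H3 and 1.51 Å for C6-H6 and 1.10 Å for O3-H3 at the transition state. How do the carbon-side and oxygen-side transfers compare? On the breaking pair: at the transition state, C6-H6 is further along than O3-H3. On the forming pair: at the transition state, C4-H6 is further along than O9-H3. For the two bonds to H3: at the transition state, O3-H3 and O9-H3 are about equally far along. Where does the saddle point stand overall? On average, by bond order: the four forming and breaking bonds have made 46% of their change in bond order on average at the transition state, and this is a central transition state.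

How high is the climb? The calculation finds a 51.7 kcal/mol barrier above the reactant. What does swapping aldehyde and alcohol for ketone and alcohol give in energy? The computed result is a reaction energy that comes to -4.2 kcal/mol. The way back has a 55.9 kcal/mol reverse barrier above the product.

In short: a barrier of 51.7 kcal/mol above the reactant at ωB97X-D3/def2-TZVP; C4-H6 at 1.34 Å and O9-H3 at 1.39 Å and C6-H6 at 1.51 Å and O3-H3 at 1.10 Å at the transition state.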